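We begin at the reactant end of the path, with the two partners on the board as drawn: `[O:6]=[CH2:3]` and `CC(N)[C:8](N)([OH:5])[CH2:9]C`. In the carbonyl partner, C3 carries two hydrogens and a double bond to O6. In the other partner, C8 carries four groups: the hydroxyl group O5-H5, an amino group, an aminoethyl group, and an ethyl group joined through its methylene carbon C9. Let us write the whole change out as `[O:6]=[CH2:3].CC(N)[C:8](N)([OH:5])[CH2:9]C>>C[CH2:9][CH2:3][OH:6].CC(N)[C:8](N)=[O:5]`.

Now we read the product side. C9 is bonded to C3 there, and the former H5 is bonded to O6. The products are `C[CH2:9][CH2:3][OH:6]`, an alcohol, and `CC(N)[C:8](N)=[O:5]`, an amide. So two bonds form, C3-C9 and O6-H5, and two break, C8-C9 and O5-H5. C3-O6 drops to a single bond, and C8-O5 rises to a double bond. The reacting atoms C3, O6, H5, O5, C8 and C9 make up a ring of six atoms at the transition state.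

We fix two conventions on the board. Barriers are counted from the complex of the two partners; unless something else is named they are given in electronic energy, in the gas phase, at B3LYP-D3(BJ)/def2-SVP. The bond orders are of Wiberg's kind, in the IAO basis and the charges are IAO charges.

Now we walk the path. Our eyes go to C3-C9, the gap that has to close, and to C8-C9, the bond that has to go. At 3% of the stretch of the path in which the bonds change the electronic energy at B3LYP-D3(BJ)/def2-SVP in the gas phase is 38.2 kcal/mol above the complex of the two partners, with C3-C9 at 2.63 Å (bond order 0.03), O6-H5 at 1.81 Å (0.07), C8-C9 at 1.85 Å (0.83), O5-H5 at 0.98 Å (0.79).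

Where does the transition state lie? The transition state lies at 47% of the stretch of the path in which the bonds change, and judged by how far the bond changes have come, the transition state is early. How high is that saddle point? The climb comes out as a barrier of 55.1 kcal/mol in electronic energy above the complex of the two partners at B3LYP-D3(BJ)/def2-SVP in the gas phase. Beside it stands a barrier of 63.3 kcal/mol in electronic energy above the complex of the two partners at ωB97M-V/def2-TZVP//B3LYP-D3(BJ)/def2-SVP in the gas phase.

Which bonds have come further at that saddle point? At the transition state, C3-C9 is less advanced than C8-C9, and at the transition state, O6-H5 is less advanced than C3-C9.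

Do the bonds change together or one after the other? Along the path O5-H5 lags behind C8-C9, and along the path O6-H5 and O5-H5 change together. We mark C8-C9 and O5-H5 on the line we have drawn for the path. C8-C9 is half changed at 40% of the stretch of the path in which the bonds change, and O5-H5 is half changed at 68% of that stretch. How many stages does the path have? The path has a single stage.

We now turn to H5, with O5-H5 and O6-H5 on the board, and to C3-C9, the new bond between the two carbons. At 98% of the stretch of the path in which the bonds change the electronic energy at B3LYP-D3(BJ)/def2-SVP in the gas phase is 4.6 kcal/mol above the complex of the two partners, with C3-C9 at 1.77 Å (bond order 0.93), O6-H5 at 0.99 Å (0.73), C8-C9 at 2.68 Å (0.01), O5-H5 at 1.61 Å (0.14). The point at 98% of that stretch is not the path's end: its energy stands 35.8 kcal/mol above the minimum at the product end of the path. The calculation gives a -31.2 kcal/mol reaction energy in electronic energy between the minima at the two ends of the path at B3LYP-D3(BJ)/def2-SVP in the gas phase.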